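At the reactant end of the path two separate molecules stand side by side. One is `Cl[C:5]#[N+:2][O-:6]`, a chain of three atoms in which C5 carries a chlorine and is drawn with a triple bond to N2, while N2 bears a formal positive charge and O6 a formal negative one. The other is `C[C:8]1=[CH:7]CCCC1=O`, a six-membered carbon ring that holds a ketone group and, next to it, the double bond C8-C7. C8 carries a methyl group and is joined to the carbonyl carbon; C7 carries one hydrogen and is joined to a methylene group of the ring.

The product is `C[C@:8]12C(=O)CCC[C@H:7]1[O:6][N:2]=[C:5]2Cl`. Reading it against the reactants shows which bonds must change. C5-C8 forms and O6-C7 forms. C5-N2 drops to a double bond, and C8-C7 drops to a single bond. The new ring of the product contains C5, N2, O6, C7 and C8 and shares the C8-C7 edge with the carbon ring already present. C8 ends up with four carbon neighbours, and both C8 and C7 become stereocentres. At the saddle point the reacting atoms form a ring of five atoms.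

Three questions are open. How high is the barrier? Where on the path does the transition state lie? And how do the two new bonds stand at each point that is looked at?

Two conventions are needed to follow the path. For the energies, what follows is electronic energy at B3LYP-D3(BJ)/def2-SVP in the gas phase wherever nothing else is named, with each barrier counted from the complex of the two partners. For the bonds, by bond order is meant the Wiberg bond order in the IAO basis, by charge the IAO charge.

The place to look at the outset is the pair of gaps between the ends of the three-atom chain and the two alkene carbons: at 1% of the stretch of the path in which the bonds change the electronic energy at B3LYP-D3(BJ)/def2-SVP in the gas phase is 6.2 kcal/mol above the complex of the two partners, with C5-C8 at 2.64 Å (bond order 0.04), O6-C7 at 2.57 Å (0.06).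

The next thing to look for is the top of the energy profile. In the calculation, the transition state lies at 29% of the stretch of the path in which the bonds change. The same two gaps are worth reading there, and at 29% of the stretch of the path in which the bonds change the electronic energy at B3LYP-D3(BJ)/def2-SVP in the gas phase is 10.5 kcal/mol above the complex of the two partners, with C5-C8 at 2.31 Å (bond order 0.22), O6-C7 at 2.32 Å (0.21). As for the character of this saddle point, judged by how far the bond changes have come, the transition state is early. The climb comes out as a 10.5 kcal/mol barrier in electronic energy above the complex of the two partners at B3LYP-D3(BJ)/def2-SVP in the gas phase. A single-point energy on the same geometries yields a 13.4 kcal/mol barrier in electronic energy above the complex of the two partners at ωB97M-V/def2-TZVP//B3LYP-D3(BJ)/def2-SVP in the gas phase.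

Beyond the top, the question is where each new bond passes the midpoint of its change. According to the computed bond orders, C5-C8 reaches half of its change at 50% of the stretch of the path in which the bonds change, and O6-C7 reaches half of its change at 53% of that stretch. On the form of the profile as a whole, the path has a single stage.

What remains is the product end, where the five-membered ring is to be inspected through the same two contacts: at 99% of the stretch of the path in which the bonds change the electronic energy at B3LYP-D3(BJ)/def2-SVP in the gas phase is 33.8 kcal/mol below the complex of the two partners, with C5-C8 at 1.58 Å (bond order 0.91), O6-C7 at 1.59 Å (0.84).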